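Which groups sit on or next to the reacting atoms? You can read them off the drawing: `COC(=O)[N:8]=[S@:2](C)[CH2:9][CH:7]=[CH2:6]>>COC(=O)[N:8]([CH2:6][CH:7]=[CH2:9])[S:2]C`. As drawn, from left to right, this step is a [2,3] rearrangement of an allyl sulfilimine to an N-allyl sulfenamide. What do you see on the left? Sulfur S2 carries a methyl group, the allyl chain through its methylene carbon C9, and a double bond to nitrogen N8, and it is drawn with a stereo mark. N8 carries a methoxycarbonyl group, whose carbonyl carbon is bonded directly to it. The chain runs from C9 to C7, which bears one hydrogen, and on to the terminal methylene C6, with a double bond between C7 and C6. And on the right? N8 holds three single bonds: to S2, to the methoxycarbonyl carbon and to C6. S2 has two single bonds, to N8 and to its methyl carbon, and bears no stereo mark. Which bonds are new, and which are gone? C6-N8 forms, and C9-S2 breaks. Inside the chain, C7-C9 rises to a double bond and C6-C7 drops to a single bond. The terminal methylene of the product is C9, and C6 is the methylene bonded to nitrogen. The bond between sulfur and nitrogen, double on the left, is single on the right.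

The comparison is of electronic energies in the gas phase; by reaction energy is meant the difference between the reactant and the product, each at its lowest located minimum; both levels are run on one set of geometries, from B3LYP-D3(BJ)/def2-SVP. This step's reaction energy reads -29.7 kcal/mol at B3LYP-D3(BJ)/def2-SVP and -19.1 kcal/mol at B3LYP-D3(BJ)/def2-TZVP; that is a shift of +10.6 kcal/mol. Over 70 counted steps of this class, the same change of level shifts the reaction energy by +8.7 kcal/mol in the median, by +7.9 kcal/mol to +9.6 kcal/mol in eight of ten; among those counted, this step lies over that span. On a further step of the class, the reaction energy at B3LYP-D3(BJ)/def2-TZVP is estimated as the one at B3LYP-D3(BJ)/def2-SVP plus 8.7 kcal/mol, allowing 0.9 kcal/mol (how far that span reaches from its median); it is the shift's spread that the margin measures: how near either level comes to the true value is another matter. Worked on this step, -29.7 kcal/mol plus 8.7 kcal/mol makes -21.0 kcal/mol; the value computed at B3LYP-D3(BJ)/def2-TZVP is -19.1 kcal/mol, a gap of 1.9 kcal/mol, outside the margin; the rule aside, 10.6 kcal/mol separates the value at B3LYP-D3(BJ)/def2-SVP from the value at B3LYP-D3(BJ)/def2-TZVP.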